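`O=c1o[cH:4][cH:3][c:2](C(F)(F)F)[cH:1]1.CS[C:5]#[CH:6]`

Which bonds have to be made and which broken at C1, C4, C5 and C6? The drawing of the step gives the answer: `O=c1o[cH:4][cH:3][c:2](C(F)(F)F)[cH:1]1.CS[C:5]#[CH:6]>>CS[C:5]1=[CH:6][C@H:1]2C(=O)O[C@@H:4]1[CH:3]=[C:2]2C(F)(F)F`. The step drawn here, read from left to right, is a Diels-Alder reaction of a 2-pyrone with an alkyne.

The left side holds two molecules. The pyrone is a six-membered ring of five carbons and one oxygen, with a carbonyl group on the carbon next to that oxygen. Its partner is a terminal alkyne that carries a methylthio group. The right side holds one molecule, a bicyclic lactone with every atom of both partners in it.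

Two new bonds stand on the product side: C1-C6 forms, and C4-C5 forms. No atom leaves, and no atom pair that is bonded on the left comes apart on the right. C1-C2 drops to a single bond. C3-C4 drops to a single bond. C2-C3 rises to a double bond. C5-C6 is a triple bond on the left and a double bond on the right.

C1 carries a hydrogen and is joined to the carbonyl carbon and to C2, which bears the trifluoromethyl group. C4 carries a hydrogen and is joined to the ring oxygen. C5 bears the sulfur of the methylthio group, and C6 bears a hydrogen. In the product C1 and C4 are the two bridgehead carbons, both drawn with defined stereochemistry. Three bridges of two atoms each run between them: C2 and C3, C6 and C5, and the carbonyl carbon with the ring oxygen.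

Only the level of the energy changes: the geometries are those of B3LYP-D3(BJ)/def2-SVP; reaction energies are differences between the separate, relaxed molecules of the two sides; the energies are electronic, in the gas phase. For this step the calculation gives a reaction energy of -42.3 kcal/mol at B3LYP-D3(BJ)/def2-SVP and of -35.4 kcal/mol at B3LYP-D3(BJ)/def2-TZVP; that is a shift of +6.9 kcal/mol. Over 389 counted steps of this class, the shift has its median at +7.0 kcal/mol; +6.3 kcal/mol to +8.0 kcal/mol holds eight of ten; among those counted, this step lies inside that span. For a further step in this class, the class's rule gives its reaction energy at B3LYP-D3(BJ)/def2-TZVP as the one at B3LYP-D3(BJ)/def2-SVP plus 7.0 kcal/mol, give or take 1.0 kcal/mol (how far the span above reaches from its median); such a margin covers the move from one level to the other and says nothing of the error left at the second. On this step: -42.3 kcal/mol plus 7.0 kcal/mol gives -35.3 kcal/mol; the value computed at B3LYP-D3(BJ)/def2-TZVP is -35.4 kcal/mol, 0.1 kcal/mol away, inside the margin. On the same geometries the more reliable ωB97M-V/def2-TZVP gives this step a reaction energy of -43.6 kcal/mol.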